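The bonds to be made and broken are named by the atom labels of the reaction as drawn: `C[C:5](C)=[O+:4][O-:9].COC(=O)C(C)(C)[SH:1]>>COC(=O)C(C)(C)[S:1][C:5](C)(C)[O:4][OH:9]`. As drawn, from left to right, this step is an addition of the S-H bond of a single thiol molecule across a carbonyl oxide, computed in the gas phase. On the left side stand two molecules. One is the carbonyl oxide, a chain of C5, O4 and O9 in which C5 carries two methyl groups, O4 bears a formal positive charge and the terminal O9 a formal negative charge. The other is the thiol, a methyl ester whose carbon next to the ester carbonyl carries two methyl groups and S1, with H1 on S1. On the right side stands one molecule, a sulfide and a hydroperoxide that share the carbon C5. Two bonds are new there: C5-S1 forms and joins the two molecules, and O9-H1 forms at the end of the hydroperoxide. One bond is gone: S1-H1 breaks. C5-O4 drops to a single bond, and both formal charges are gone from O4 and O9. C5 is a doubly bonded carbon on the left side and has four singly bonded neighbours on the right side. S1 has one carbon neighbour on the left side and two on the right side, and neither of these two carbons carries a hydrogen. The class is one in which two molecules become one; the two reaction energies told here are taken between the separate, relaxed molecules of the two sides, as the product side's energy less the reactant side's; a single level serves throughout, B3LYP-D3(BJ)/def2-SVP in the gas phase, for geometries and harmonic frequencies too; ideal gases, 1 atm for each species, 298.15 K: so the free energies are defined; the entropy term is the step's change of entropy times minus the temperature, and entropy that is lost gives that term a plus sign. A correction of +19.2 kcal/mol leads from this step's reaction energy of -44.0 kcal/mol in electronic energy to -24.8 kcal/mol in free energy. By itself the entropy term is +15.2 kcal/mol: of two molecules' translation and rotation only one molecule's is left in the product; zero-point energy and thermal enthalpy make up the other +4.0 kcal/mol of the correction. Leaving the class aside and counting all 30,148 computed steps in which two molecules become one, none larger than 28 non-hydrogen atoms, the median correction is +18.1 kcal/mol, four in five from +16.0 kcal/mol to +19.8 kcal/mol; a step of an unknown class can go by the rule by the count of molecules: add 18.1 kcal/mol to its electronic reaction energy, with a margin of 2.1 kcal/mol. The margin is too narrow for some kinds of joining, though, whose correction is only about 15 kcal/mol. Narrowed to this class (92 counted steps) the median correction is +17.8 kcal/mol and four in five fall between +17.0 kcal/mol and +19.1 kcal/mol; this step's own correction lies over that range. The class's rule gives a further step's reaction energy in free energy as its electronic reaction energy plus 17.8 kcal/mol, and its margin is 1.3 kcal/mol, and at least four in five of the counted corrections lie that near the median; what the margin covers is the correction's spread, not the error of a reaction energy. For this step the count of molecules alone leads to -25.9 kcal/mol, the calculation to -24.8 kcal/mol: a gap of 1.1 kcal/mol, inside the count's margin of 2.1 kcal/mol. The class's rule, worked likewise: -44.0 kcal/mol plus 17.8 kcal/mol gives -26.2 kcal/mol, and that lies 1.4 kcal/mol from the computed -24.8 kcal/mol, outside the class's margin of 1.3 kcal/mol; here the rule by the count of molecules comes nearer.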